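`COc1cccc([C@:9]2(C)[CH2:7][CH:2]=[N:4]2)c1>>COc1cccc(/[C:9](C)=[N:4]/[CH:2]=[CH2:7])c1`

`C[C@@:9]1(c2ccncc2)[CH2:7][CH:2]=[N:4]1>>C/[C:9](c1ccncc1)=[N:4]\[CH:2]=[CH2:7]`

Each of the two reactions drawn here, read from left to right, is a four-electron ring opening of a 1-azetine.

What stays the same in both reactions is the reacting core. Each reactant contains a four-membered ring of three carbon atoms and one nitrogen atom, a cyclic imine. Around that ring, N4 is double-bonded to C2, C2 is joined to the methylene carbon C7, C7 to the quaternary carbon C9, and C9 back to N4. C9 carries a methyl group and an aromatic ring. In both the 3-methoxyphenyl member and the 4-pyridyl member, C7-C9 breaks and the ring opens. In the same step, C7-C2 rises to a double bond, N4-C9 rises to a double bond and C2-N4 drops to a single bond. The one group that differs is the aromatic ring on C9. It sits directly on an atom of the breaking bond. In the 3-methoxyphenyl member it is a benzene ring with a methoxy group meta to C9; in the 4-pyridyl member it is a pyridine ring bonded to C9 through the carbon opposite the ring nitrogen. Each product is an open-chain imine: C9 keeps its methyl group and aromatic ring and is double-bonded to N4, and N4 carries a vinyl group made of C2 and C7.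

Both kinds of energy rest on the geometries computed at B3LYP-D3(BJ)/def2-SVP, and the harmonic frequencies are computed there too; two barriers that lie 1.0 kcal/mol or less apart count as too close to call; the two barriers have one kind of zero: the reactant at its lowest located minimum; all barriers here come from one level, B3LYP-D3(BJ)/def2-SVP, in the gas phase; the free energies are for 298.15 K, each molecule taken as an ideal gas at 1 atm. In electronic energy, the 3-methoxyphenyl member has a barrier of 30.3 kcal/mol and the 4-pyridyl member one of 31.6 kcal/mol; between the two lies a gap of 1.3 kcal/mol, the 3-methoxyphenyl member being the lower. The barriers in free energy are 29.1 kcal/mol for the 3-methoxyphenyl member and 30.3 kcal/mol for the 4-pyridyl member: the 3-methoxyphenyl member has the lower one, by 1.2 kcal/mol. The change from electronic energy to free energy moves the 3-methoxyphenyl member's barrier by -1.2 kcal/mol and the 4-pyridyl member's by -1.3 kcal/mol; taken as the 4-pyridyl member's barrier less the 3-methoxyphenyl member's, the gap is +1.3 kcal/mol in electronic energy and +1.2 kcal/mol in free energy, a move of 0.1 kcal/mol. For the 399 pairs counted in this class, which 336 reactions make up, a gap moves by 0.3 kcal/mol in the median where a barrier moves by 1.6 kcal/mol (sizes alone), and by 0.7 kcal/mol or less in eight pairs of ten; counted over the 266 pairs whose gap is called in electronic energy: the same order in free energy in 251, the other order in none, too close to call in 15; the count holds this pair too. When a further pair of the class is taken up, what the gap is in electronic energy serves as the estimate in free energy, and 0.7 kcal/mol is what eight of ten keep within; the barriers themselves move at least twice as far: 1.6 kcal/mol in the median against 0.3 kcal/mol; these numbers are on the change of the kind of energy alone, not on how true the harmonic treatment is. For this pair the gap's move is 0.1 kcal/mol: within the 0.7 kcal/mol of eight in ten; the pair's order holds: the 3-methoxyphenyl member has the lower barrier in electronic energy and in free energy.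

How often such an estimate holds was counted on some computed cases of the class; for further cases it may hold less often.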